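Look at the reaction as drawn: `CC(C)/[CH:8]=[S+:3]/[O-:2].Fc1ccccc1[C:4]#[CH:6]>>CC(C)[C@H:8]1[S:3][O:2][CH:6]=[C:4]1c1ccccc1F`. What sits on the reacting atoms? On the left, C8 carries an isopropyl group and one hydrogen, and a double bond joins it to S3, which bears a formal positive charge. O2, bonded to S3, bears a formal negative charge. In the alkyne, C4 carries a fluorophenyl ring, with the fluorine on the ring carbon next to the point of attachment, while C6 at the other end carries one hydrogen.

Which bonds have to be made? C8-C4 forms, and O2-C6 forms. C8-S3 drops to a single bond. A triple bond joins C4 and C6 on the left, and a double bond joins them on the right. C8, S3, O2, C6 and C4 make up a ring of five atoms in the product.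

The step drawn here, read from left to right, is a 1,3-dipolar cycloaddition of a sulfine (a thiocarbonyl oxide) to an alkyne.

The saddle point and the minima on both sides were optimised at B3LYP-D3(BJ)/def2-SVP. At the saddle point, the reacting atoms form a ring of five atoms. Every other level you meet here is a single point on those geometries. So what are you asking? How high is the barrier at each level, and what is the reaction energy at each?

One convention for what comes: energies are given in electronic energy at B3LYP-D3(BJ)/def2-SVP in the gas phase, unless something else is named, and a barrier is counted from the separated molecules. The geometry's own level gives an 8.9 kcal/mol barrier in electronic energy above the separated molecules at B3LYP-D3(BJ)/def2-SVP in the gas phase. What about the other levels? Take the one that shares its basis set with the geometry's level: the calculation arrives at an 8.3 kcal/mol barrier in electronic energy above the separated molecules at PBE0-D3(BJ)/def2-SVP//B3LYP-D3(BJ)/def2-SVP in the gas phase. A different functional and basis set come next, with a 13.0 kcal/mol barrier in electronic energy above the separated molecules at M06-2X/6-31G(d)//B3LYP-D3(BJ)/def2-SVP in the gas phase. The remaining level yields a 20.7 kcal/mol barrier in electronic energy above the separated molecules at ωB97M-V/def2-TZVP//B3LYP-D3(BJ)/def2-SVP in the gas phase.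

Now turn to the two ends of the step. What separates the molecules on the left from the product? You start with a reaction energy of -67.4 kcal/mol in electronic energy between the separate, relaxed molecules of the two sides at B3LYP-D3(BJ)/def2-SVP in the gas phase. In the same order of levels, next stands a reaction energy of -74.7 kcal/mol in electronic energy between the separate, relaxed molecules of the two sides at PBE0-D3(BJ)/def2-SVP//B3LYP-D3(BJ)/def2-SVP in the gas phase. Then you have a reaction energy of -70.4 kcal/mol in electronic energy between the separate, relaxed molecules of the two sides at M06-2X/6-31G(d)//B3LYP-D3(BJ)/def2-SVP in the gas phase. The series closes with a reaction energy of -53.5 kcal/mol in electronic energy between the separate, relaxed molecules of the two sides at ωB97M-V/def2-TZVP//B3LYP-D3(BJ)/def2-SVP in the gas phase.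

How far does each barrier lie from the one at the geometry's own level? Keep the same order. For the level that shares the basis set, set against B3LYP-D3(BJ)/def2-SVP, PBE0-D3(BJ)/def2-SVP//B3LYP-D3(BJ)/def2-SVP moves the barrier, counted from the separated molecules, by 0.6 kcal/mol, which counts as about the same, both in electronic energy in the gas phase. For the next one, set against B3LYP-D3(BJ)/def2-SVP, M06-2X/6-31G(d)//B3LYP-D3(BJ)/def2-SVP raises the barrier, counted from the separated molecules, by 4.1 kcal/mol, both in electronic energy in the gas phase. And for the remaining level, set against B3LYP-D3(BJ)/def2-SVP, ωB97M-V/def2-TZVP//B3LYP-D3(BJ)/def2-SVP raises the barrier, counted from the separated molecules, by 11.8 kcal/mol, both in electronic energy in the gas phase.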